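`C/[CH:3]=[CH:2]/[CH2:8][Si:7](F)(F)F>>C[C@H:3]([CH:2]=[CH2:8])[Si:7](F)(F)F`

`N#C/[CH:3]=[CH:2]/[CH2:8][Si:7](F)(F)F>>N#C[C@@H:3]([CH:2]=[CH2:8])[Si:7](F)(F)F`

One class holds both reactions shown: taken from left to right as drawn, either one is a 1,3-silyl shift of an allylsilane.

One change separates the two reactions: the methyl group of the methyl member is a cyano group in the cyano member. On the left-hand side of each stands one open-chain allylsilane, with the trifluorosilyl group, silicon atom Si7, bonded to C8, and a double bond between C2 and C3. On the right-hand side stands an isomer of it, with the silyl group at the other end of the three-carbon unit. The same bonds change in both members. Si7-C3 forms and Si7-C8 breaks. C8-C2 rises to a double bond, and C2-C3 drops to a single bond. The varied group sits on C3 on both sides, directly on an atom whose bonds change: a doubly bonded carbon on the left-hand side, the carbon bearing Si7 on the right-hand side.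

Only the kind of energy changes; level and medium stay B3LYP-D3(BJ)/def2-SVP and the gas phase; reaction energies are ranked with their signs, the more negative being the lower, and not ranked at 1.0 kcal/mol or less apart; reactants and products keep the structures optimised at B3LYP-D3(BJ)/def2-SVP, where their harmonic frequencies are computed as well; for both members the reaction energy is taken between the reactant and the product, each at its lowest located minimum, right-hand side less left-hand side; a molecule's zero-point-corrected energy takes in, beside the electronic energy, the energy that its harmonic vibrations keep at absolute zero.

The reaction energies in electronic energy are 3.6 kcal/mol (the methyl member) and 7.3 kcal/mol (the cyano member); the two differ by 3.7 kcal/mol, with the methyl member the lower.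

In the zero-point-corrected energy the reaction energy of the methyl member is 3.8 kcal/mol and that of the cyano member 7.2 kcal/mol: a difference of 3.4 kcal/mol, and the methyl member lies lower.

Run the cyano member's reaction forwards and the methyl member's backwards, on paper: the energy of that exchange is the cyano member's reaction energy less the methyl member's.

Between electronic energy and the zero-point-corrected energy the shifts in reaction energy are +0.2 kcal/mol for the methyl member, -0.1 kcal/mol for the cyano member; that takes the difference from +3.7 kcal/mol to +3.4 kcal/mol: a change of 0.3 kcal/mol.

In this class, where 241 pairs of 183 reactions are counted, this change of the kind of energy shifts a reaction energy by 0.2 kcal/mol and the difference within a pair by 0.2 kcal/mol, median sizes; in eight pairs out of ten the difference changes by at most 0.3 kcal/mol; a lower member is named in electronic energy in 133 pairs; in the zero-point-corrected energy that member stays lower in 120, gives way in none, and the call is too close in 13; that count includes this pair.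

Given a further pair from this class, take the difference as it stands in electronic energy and use that value in the zero-point-corrected energy: eight pairs out of ten stay within 0.3 kcal/mol; the ranking is kept in 120 of 133 ranked pairs; single reaction energies are shifted no more than differences in this class: 0.2 kcal/mol against 0.2 kcal/mol in the median; what is measured is the change of the kind of energy, not the error of the harmonic treatment.

This pair: a change of 0.3 kcal/mol in the difference, within the 0.3 kcal/mol that covers eight pairs in ten; in electronic energy as in the zero-point-corrected energy, the lower reaction energy belongs to the methyl member.

How often such an estimate holds was counted on some computed cases of the class; for further cases it may hold less often.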